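How much does the barrier of this step depend on the level of theory?

Let us begin with the drawing and leave the energies for a moment. The reaction as drawn is `COC(=O)[N:8]=[N+:5]=[N-:2].c1ccc(C[C:6]#[CH:9])nc1>>COC(=O)[n:8]1[n:5][n:2][c:6](Cc2ccccn2)[cH:9]1`. On the left, N8 carries the ester group and stands at one end of the azide chain, N5 stands in the middle, and N2 is the other end. In the alkyne, C9 is the terminal carbon and bears one hydrogen, while C6 bears a methylene linker to a six-membered ring with one nitrogen in it. On the right, N8 is bonded to C9 and N2 to C6, so a ring closes through N8, N5, N2, C6 and C9. The two new bonds are N8-C9 and N2-C6. The ester group stays on N8, and the methylene linker stays on C6.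

As drawn, from left to right, this step is a 1,3-dipolar cycloaddition of an azide to an alkyne.

Two things are open now. How high is the saddle point of this step? And what does each further level give for the same structures?

The saddle point and the minima on both sides were optimised at B3LYP-D3(BJ)/def2-SVP, and every other level here is a single point on those structures. The level is B3LYP-D3(BJ)/def2-SVP in the gas phase, the energies are given in electronic energy and a barrier is counted from the separated molecules, unless something else is named. For the saddle point, the calculation gives a barrier of 14.6 kcal/mol at B3LYP-D3(BJ)/def2-SVP in the gas phase, in electronic energy, above the separated molecules. The step as a whole comes with a reaction energy of -69.0 kcal/mol at B3LYP-D3(BJ)/def2-SVP in the gas phase, in electronic energy, between the separate, relaxed molecules of the two sides.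

What does the next level make of the same structures? It yields a barrier of 19.5 kcal/mol at M06-2X/6-31G(d)//B3LYP-D3(BJ)/def2-SVP in the gas phase, in electronic energy, above the separated molecules. For the step as a whole it yields a reaction energy of -73.2 kcal/mol at M06-2X/6-31G(d)//B3LYP-D3(BJ)/def2-SVP in the gas phase, in electronic energy, between the separate, relaxed molecules of the two sides. From B3LYP-D3(BJ)/def2-SVP to M06-2X/6-31G(d)//B3LYP-D3(BJ)/def2-SVP the barrier, counted from the separated molecules, rises by 4.9 kcal/mol; both barriers are in electronic energy in the gas phase.

The two remaining levels share a basis set, and we can take them one functional after the other. The third level brings a barrier of 18.0 kcal/mol at PBE0-D3(BJ)/def2-TZVP//B3LYP-D3(BJ)/def2-SVP in the gas phase, in electronic energy, above the separated molecules. Its figure for the whole step is a reaction energy of -70.9 kcal/mol at PBE0-D3(BJ)/def2-TZVP//B3LYP-D3(BJ)/def2-SVP in the gas phase, in electronic energy, between the separate, relaxed molecules of the two sides. From B3LYP-D3(BJ)/def2-SVP to PBE0-D3(BJ)/def2-TZVP//B3LYP-D3(BJ)/def2-SVP the barrier, counted from the separated molecules, rises by 3.4 kcal/mol; both barriers are in electronic energy in the gas phase.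

That leaves the fourth level, with a barrier of 23.2 kcal/mol at ωB97X-D/def2-TZVP//B3LYP-D3(BJ)/def2-SVP in the gas phase, in electronic energy, above the separated molecules. Over the whole step it comes to a reaction energy of -66.5 kcal/mol at ωB97X-D/def2-TZVP//B3LYP-D3(BJ)/def2-SVP in the gas phase, in electronic energy, between the separate, relaxed molecules of the two sides. From B3LYP-D3(BJ)/def2-SVP to ωB97X-D/def2-TZVP//B3LYP-D3(BJ)/def2-SVP the barrier, counted from the separated molecules, rises by 8.6 kcal/mol; both barriers are in electronic energy in the gas phase.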